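`CCC[C:3]([C-:7](C(F)(F)F)[N+:1](C)=[CH2:9])=[O:2]>>CCC[C:3]1=[C:7](C(F)(F)F)[N:1](C)[CH2:9][O:2]1`

`COC(=O)C[C:3]([C-:7](C(F)(F)F)[N+:1](C)=[CH2:9])=[O:2]>>COC(=O)C[C:3]1=[C:7](C(F)(F)F)[N:1](C)[CH2:9][O:2]1`

Taken from left to right as drawn, each of the two reactions is a ring closure of an acyl azomethine ylide to a 4-oxazoline.

One group differs between the two structures: C3 bears a propyl group in the propyl member and a (methoxycarbonyl)methyl group in the (methoxycarbonyl)methyl member. On the left-hand side of each reaction stands an open-chain ylide. N1 carries the formal plus charge and a double bond to the methylene carbon C9. C7, bonded to both N1 and C3, carries the formal minus charge. C3 is a ketone carbon, double-bonded to O2. On the right-hand side stands a neutral five-membered ring, and the ring runs O2, C3, C7, N1, C9 and back to O2.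

The bond changes are the same in both reactions. C9-O2 is the new bond, present on the right-hand side and absent on the left, and it closes the ring. C3-O2 drops to a single bond, N1-C9 drops to a single bond, and C7-C3 rises to a double bond. Both formal charges are gone.

The changed group sits directly on C3 on both sides, which puts it on an atom whose bonds change. In the (methoxycarbonyl)methyl member the ester group stands one carbon away from C3, on the methylene carbon joined to it, on both sides as well.

Either member's reaction energy is a difference between the reactant and the product, each at its lowest located minimum: right-hand side less left-hand side; a difference of 1.0 kcal/mol or less is too close to call; above that, the lower reaction energy is the more negative or less positive one; the four reaction energies are electronic energies, computed for the gas phase; the four numbers rest on the structures optimised at B3LYP-D3(BJ)/def2-SVP.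

The propyl member's reaction energy at B3LYP-D3(BJ)/def2-SVP amounts to -11.6 kcal/mol, the (methoxycarbonyl)methyl member's to -9.7 kcal/mol; the propyl member's reaction energy is the lower of the two, by 1.9 kcal/mol.

At B3LYP-D3(BJ)/def2-TZVP the reaction energy of the propyl member is -11.3 kcal/mol and that of the (methoxycarbonyl)methyl member -9.3 kcal/mol, so that the propyl member lies 2.0 kcal/mol lower.

On paper, the (methoxycarbonyl)methyl member's reaction forwards and the propyl member's backwards add up to an exchange, whose energy is the (methoxycarbonyl)methyl member's reaction energy less the propyl member's.

On going from B3LYP-D3(BJ)/def2-SVP to B3LYP-D3(BJ)/def2-TZVP the reaction energy of the propyl member shifts by +0.3 kcal/mol, the one of the (methoxycarbonyl)methyl member by +0.4 kcal/mol; the difference reads +1.9 kcal/mol at B3LYP-D3(BJ)/def2-SVP and +2.0 kcal/mol at B3LYP-D3(BJ)/def2-TZVP and so changes by 0.1 kcal/mol.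

For 30 counted pairs from 33 reactions of the class, by size, reaction energies shift by 0.3 kcal/mol in the median and differences change by 0.2 kcal/mol; eight in ten differences change by no more than 0.5 kcal/mol; a lower member can be named at B3LYP-D3(BJ)/def2-SVP in 23 pairs: at B3LYP-D3(BJ)/def2-TZVP the same member is lower in 22, the other in none, and the call is too close in 1; this pair is one of the pairs counted for the class.

If a further pair from the class is to be judged, the difference at B3LYP-D3(BJ)/def2-TZVP can be put equal to the one at B3LYP-D3(BJ)/def2-SVP, a rule that is off by 0.5 kcal/mol or less eight times out of ten; in 22 of the 23 ranked pairs the lower member stays the same; single reaction energies are shifted more, but less than twice as much: 0.3 kcal/mol against 0.2 kcal/mol in the median; the accuracy of either level is not what these counts test.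

The rule, applied to this pair, misses by 0.1 kcal/mol, within the 0.5 kcal/mol allowed; and the propyl member keeps the lower reaction energy from B3LYP-D3(BJ)/def2-SVP to B3LYP-D3(BJ)/def2-TZVP.

How often such an estimate holds was counted on some computed cases of the class; for further cases it may hold less often.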